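Notes to self, the step as drawn: `CS[C:2](=[S:3])[O:9][C:5](C)(C)[CH2:4]C#N>>CS[C:2]([SH:3])=[O:9].C[C:5](C)=[CH:4]C#N`.

As drawn, from left to right, this step is a Chugaev elimination.

The forecaster pictured a cyclic transition state of six atoms, with S3 reaching over to H4 on C4 as C5-O9 lengthens.

Reading the drawing before going on: C5 bears two methyl groups and O9, C4 bears H4 and the cyano group, and C2 carries the thione sulfur S3, the methylthio group and O9. H4-S3 forms, and H4-C4 and C5-O9 break. C4-C5 rises to a double bond, O9-C2 rises to a double bond, and C2-S3 drops to a single bond.

Back to the reasoning from the structures. The forecaster reasoned that the tertiary centre at C5 would leave C5-O9 comparatively weak. Its cleavage should carry a good deal of cationic stabilization, so the forecaster expected the carbon-oxygen cleavage to run ahead of the hydrogen transfer. The cyano group on C4 should raise the acidity of H4 and should stabilize negative charge on C4 as the hydrogen departs. The forecaster thought the hydrogen transfer would be eased as well, and it reasoned that the new alkene would be conjugated with the cyano group. Both effects should bring the barrier below that of a simple secondary substrate. The forecaster argued against going much lower, because a fair amount of bond breaking would still have to be paid for before the new carbon-carbon double bond and the carbonyl were complete. H4 in flight should sit roughly midway between C4 and S3, still closer to carbon. The forecaster guessed a length for each of these two bonds on that picture. The forecaster concluded that the transition state would be central, with the heavy-atom cleavage advanced and the hydrogen partly transferred.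

Now the calculation, energy to begin with. Energies are given in electronic energy at ωB97M-V/def2-TZVP//B3LYP-D3(BJ)/def2-SVP in the gas phase and a barrier is counted from the minimum at the reactant end of the path, unless something else is named.

The calculation gives a barrier of 35.7 kcal/mol at ωB97M-V/def2-TZVP//B3LYP-D3(BJ)/def2-SVP in the gas phase, in electronic energy, above the minimum at the reactant end of the path. The blind forecast of 30.0 kcal/mol for the barrier in electronic energy above the minimum at the reactant end of the path at ωB97M-V/def2-TZVP//B3LYP-D3(BJ)/def2-SVP in the gas phase proved 5.7 kcal/mol too low. Next comes a reaction energy of 4.9 kcal/mol at ωB97M-V/def2-TZVP//B3LYP-D3(BJ)/def2-SVP in the gas phase, in electronic energy, between the minima at the two ends of the path.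

Geometry now, carbon side of the hydrogen to begin with. The optimised structures have an H4-C4 distance of 1.10 Å at the reactant end of the path and an H4-C4 distance of 1.28 Å at the transition state. The forecast of 1.36 Å for H4-C4 proved 0.08 Å too long, which counts as a hit.

On the sulfur side, the computed structures have an H4-S3 distance of 1.35 Å at the product end of the path and an H4-S3 distance of 1.75 Å at the transition state. The forecast of 1.62 Å for H4-S3 proved 0.13 Å too short.

The carbon-oxygen bond that breaks comes with a C5-O9 distance of 1.46 Å at the reactant end of the path and a C5-O9 distance of 2.12 Å at the transition state.

Bond orders and charges next. Bond orders are Wiberg bond orders in the IAO basis and charges are IAO charges, at B3LYP-D3(BJ)/def2-SVP. The saddle point carries a bond order of 0.37 for H4-S3 at the transition state, a bond order of 0.53 for H4-C4 and a bond order of 0.26 for C5-O9. Around the ring it also has a bond order of 1.23 for C4-C5, a bond order of 1.53 for O9-C2 and a bond order of 1.27 for C2-S3. Among the charges, the oxygen appears as O9 with a charge of -0.31 e at the reactant end of the path and O9 with a charge of -0.44 e at the transition state.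

What remains is how far each bond has come. H4-S3 stands at 38% of its change in bond order, and H4-C4 stands at 42% of its change in bond order. Along the path H4-C4 and H4-S3 change together, and the path has a single stage. C5-O9 stands at 70% of its change in bond order at the transition state, and C5-O9 is further along than H4-C4 at the transition state. The saddle point comes with a synchronicity of 0.80 at the transition state. The three forming and breaking bonds have made 50% of their change in bond order on average at the transition state. The blind forecast that the transition state would be central holds: the transition state is central.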